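Read from left to right, the drawing `COC[SiH2:8][O:7]/[CH:2]=[CH:3]\[C:6](C)=[O:4]>>COC[SiH2:8][O:4]/[C:6](C)=[CH:3]\[CH:2]=[O:7]` has a silicon atom, Si8, bonded to O7. Si8 also carries two hydrogens and a methoxymethyl group. O7 is bonded to C2, a carbon with one hydrogen that is double-bonded to C3. C3 is joined to C6, which bears a methyl group and the carbonyl oxygen O4. On the right-hand side, Si8 is bonded to O4, and O7 is the carbonyl oxygen on C2.

As drawn, from left to right, this step is a 1,5-shift of a silyl group between the two oxygens of a silyl enol ether of a 1,3-dicarbonyl compound.

The O4-Si8 bond forms and the O7-Si8 bond breaks. In the same step, as drawn, C6-C3 rises to a double bond, C2-O7 rises to a double bond, O4-C6 drops to a single bond and C3-C2 drops to a single bond.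

How high is the barrier to carrying the silyl group across from O7 to O4, and what energy separates the two sides? How far does that barrier differ from one level of theory to another for this one saddle point?

The saddle point and the minima on both sides were optimised at B3LYP-D3(BJ)/def2-SVP, and every other level in this discussion is a single point on those geometries. In what follows, energies are given in electronic energy at B3LYP-D3(BJ)/def2-SVP in the gas phase, unless something else is named, and a barrier is counted from the reactant at its lowest located minimum.

The calculation gives a 7.2 kcal/mol barrier in electronic energy above the reactant at its lowest located minimum at B3LYP-D3(BJ)/def2-SVP in the gas phase. For the step as a whole, the computed value is a reaction energy of -0.3 kcal/mol in electronic energy between the separate, relaxed molecules of the two sides at B3LYP-D3(BJ)/def2-SVP in the gas phase.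

The next level to consider is B3LYP/def2-SVP, which keeps the basis set of the optimisation. On the same geometries, the calculation yields a 7.1 kcal/mol barrier in electronic energy above the reactant at its lowest located minimum at B3LYP/def2-SVP//B3LYP-D3(BJ)/def2-SVP in the gas phase. For the step as a whole, it returns a reaction energy of 0.6 kcal/mol in electronic energy between the separate, relaxed molecules of the two sides at B3LYP/def2-SVP//B3LYP-D3(BJ)/def2-SVP in the gas phase. In electronic energy in the gas phase, the change from B3LYP-D3(BJ)/def2-SVP to B3LYP/def2-SVP//B3LYP-D3(BJ)/def2-SVP moves the barrier, counted from the reactant at its lowest located minimum, by 0.1 kcal/mol, which counts as about the same.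

A different functional and a different basis set come in with ωB97X-D/def2-TZVP. On those geometries, the computed result is an 8.0 kcal/mol barrier in electronic energy above the reactant at its lowest located minimum at ωB97X-D/def2-TZVP//B3LYP-D3(BJ)/def2-SVP in the gas phase. The step as a whole then stands at a reaction energy of 0.1 kcal/mol in electronic energy between the separate, relaxed molecules of the two sides at ωB97X-D/def2-TZVP//B3LYP-D3(BJ)/def2-SVP in the gas phase. In electronic energy in the gas phase, the change from B3LYP-D3(BJ)/def2-SVP to ωB97X-D/def2-TZVP//B3LYP-D3(BJ)/def2-SVP moves the barrier, counted from the reactant at its lowest located minimum, by 0.8 kcal/mol, which counts as about the same.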